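Question: for the reaction `[BH3-:9][NH3+:6].N#Cc1ccc([C:3](C(F)(F)F)=[O:5])cc1>>[BH2:9][NH2:6].N#Cc1ccc([C@H:3](C(F)(F)F)[OH:5])cc1`, how high is the barrier, how long are the changing bonds at the transition state, and where on the path does that transition state lie?

Seeing these structures, the forecaster thought that the carbonyl carbon C3 would be exceptionally electrophilic. As drawn, from left to right, this step is a transfer of two hydrogens from an amine borane to a carbonyl group. Partner A is `[BH3-:9][NH3+:6]`, which bears H6, N6, H9 and B9, and partner B is `N#Cc1ccc([C:3](=[O:5])C(F)(F)F)cc1`, which bears C3 and O5.

The drawn structures give the following connections. In partner B, C3 carries the trifluoromethyl group and an aryl ring, and O5 is doubly bonded to C3. The ring bears a cyano group para to C3. In partner A, boron and nitrogen are joined, B9 bears H9 and N6 bears H6. Two bonds form, H9-C3 and H6-O5. Two bonds break, B9-H9 and H6-N6. The C3-O5 bond drops to a single bond, and partner A leaves as the drawn amino-borane.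

The forecaster reasoned that the trifluoromethyl group would pull electron density from C3 by induction and that the cyano group would remove further density through the ring. It reasoned that the hydride half of the step should then be the driving event. The oxygen was thought to become strongly basic only once the hydride had begun to arrive. The forecaster concluded that the proton half should trail the hydride half. H6-N6 was expected to be only slightly lengthened from its normal value. H9-C3 was expected to stay long, roughly midway between a covalent bond and a nonbonded contact. The forecaster argued that a carbonyl accepting hydride readily and a strongly exothermic reaction should place the transition state early. It expected the two substituents to lower the barrier above the pre-reaction complex relative to that of a plain aryl ketone.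

How high is the barrier? Barriers are counted from the complex of the two partners; unless something else is named they are given in electronic energy, in the gas phase, at ωB97M-V/def2-TZVP//B3LYP-D3(BJ)/def2-SVP. For the overall change the calculation assigns a reaction energy of -24.8 kcal/mol in electronic energy between the minima at the two ends of the path at ωB97M-V/def2-TZVP//B3LYP-D3(BJ)/def2-SVP in the gas phase. The climb from the complex comes out as a barrier of 9.5 kcal/mol in electronic energy above the complex of the two partners at ωB97M-V/def2-TZVP//B3LYP-D3(BJ)/def2-SVP in the gas phase. The blind forecast of 16.0 kcal/mol for the barrier in electronic energy above the complex of the two partners at ωB97M-V/def2-TZVP//B3LYP-D3(BJ)/def2-SVP in the gas phase lies 6.5 kcal/mol over the calculated value.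

What do the two partners pay at the saddle point? The electronic distortion energy of partner A at B3LYP-D3(BJ)/def2-SVP in the gas phase, 15.2 kcal/mol, is larger than that of partner B, 13.9 kcal/mol. Set against that cost stands an electronic interaction energy of -34.3 kcal/mol between the two distorted partners at the transition state at B3LYP-D3(BJ)/def2-SVP in the gas phase.

Next comes the geometry, bond by bond. Start with the new carbon-hydrogen bond, for which the path offers H9-C3 at 1.11 Å at the product end of the path and H9-C3 at 1.43 Å at the transition state. The forecast of 1.50 Å for H9-C3 is 0.07 Å longer than the calculated value and counts as a hit.

On the nitrogen side stand H6-N6 at 1.03 Å at the reactant end of the path and H6-N6 at 1.11 Å at the transition state. The forecast of 1.08 Å for H6-N6 is 0.03 Å shorter than the calculated value and counts as a hit.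

Two bonds of the exchange remain to be read. For the boron side the path shows B9-H9 at 1.23 Å at the reactant end of the path and B9-H9 at 1.35 Å at the transition state. For the oxygen side it shows H6-O5 at 1.46 Å and H6-O5 at 0.97 Å at the product end of the path.

By bond order is meant the Wiberg bond order in the IAO basis, by charge the IAO charge, at B3LYP-D3(BJ)/def2-SVP. With those definitions in hand, how far has each bond come? Among the forming bonds, the bond order of H9-C3 at the transition state, 0.38, is larger than that of H6-O5, 0.22. Among the breaking bonds, the bond order of B9-H9 at the transition state, 0.53, is smaller than that of H6-N6, 0.67. The two heavy-atom links of the exchange stand as C3-O5 with a bond order of 1.42 at the transition state and B9-N6 with a bond order of 0.89.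

Where has the charge gone at this point? Between the partners, partner A has given up 0.31 e of charge at the transition state, and partner B has taken up 0.31 e of charge at the transition state. The oxygen atom appears as O5 with a charge of -0.38 e at the reactant end of the path and then as O5 with a charge of -0.53 e at the transition state. Boron shows B9 with a charge of -0.34 e at the reactant end of the path and then B9 with a charge of -0.16 e at the transition state.

What remains is the progress of each bond in turn. On the path of H9, H9-C3 has made 41% of its change in bond order, and B9-H9 has made 44% of its change in bond order. On the path of H6, H6-O5 has made 24% of its change in bond order, and H6-N6 has made 23% of its change in bond order. H6-O5 and H6-N6 are about equally far along at the transition state. Along the path the bonds change in one stage, and along the path H6-O5 and H6-N6 change together. Across the four bonds the calculation reports a synchronicity of 0.81 at the transition state. The four forming and breaking bonds have made 33% of their change in bond order on average at the transition state. As to where the saddle point lies on the path, the blind forecast that the transition state would be early holds: the transition state is early.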